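The groups at the reacting atoms can be read from the drawn step: `CC(=O)OC[C:3](=[S:6])[O:9][c:8]1ccccc1>>CC(=O)OC[C:3]([S:6][c:8]1ccccc1)=[O:9]`. As drawn, from left to right, this step is a 1,3 shift of an aryl group from oxygen to sulfur in O-aryl thiono compounds.

The reactant is a thionoester. C3 carries S6 by a double bond and O9 by a single bond, and its third partner is a methylene carbon. That methylene carbon bears the single-bonded oxygen of an acetate ester, which places an acetoxy group one carbon away from C3. O9 links C3 to C8, the ring carbon of a phenyl group, and S6 has C3 as its sole partner. C8 carries O9 and its two ring neighbours, and it bears no hydrogen. The product is a thioester in which S6 links C3 to C8 and O9 has C3 as its sole partner. C8-S6 is the new bond on the product side, and C8-O9 is gone. O9-C3 rises to a double bond, and C3-S6 drops to a single bond. Reactant and product are isomers. The reactant holds one carbonyl group, that of the acetate, and one thiocarbonyl group at C3; the product holds two carbonyl groups and no thiocarbonyl group.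

Both levels are run on one set of geometries, from B3LYP-D3(BJ)/def2-SVP; all energies are electronic energies in the gas phase; reaction energies are differences between the reactant and the product, each at its lowest located minimum. At M06-2X/def2-TZVP this step's reaction energy is -10.5 kcal/mol; at ωB97M-V/def2-TZVP it is -11.7 kcal/mol: a shift of -1.2 kcal/mol. Within the class, over 253 counted steps, the shift has its median at -1.2 kcal/mol; -1.5 kcal/mol to -1.1 kcal/mol holds eight of ten; this step is among those counted and lies inside that span. As to a further step of the class, its reaction energy at M06-2X/def2-TZVP less 1.2 kcal/mol stands for the one at ωB97M-V/def2-TZVP, give or take 0.3 kcal/mol, as far as that span reaches from the median; the margin tells how well the one level can stand in for the other in this class, not how accurate either is. Worked on this step, -10.5 kcal/mol less 1.2 kcal/mol makes -11.7 kcal/mol: the value at ωB97M-V/def2-TZVP, to the tenth; if the 1.2 kcal/mol is left out, the gap comes to 1.2 kcal/mol.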